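What do these two molecules do when they meet, how high is the climb, and what does the transition state look like: `FC(F)(F)[C:4]([CH:3]=[CH2:2])=[CH2:6].Brc1ccc(C[CH:1]=[O:5])cc1>>FC(F)(F)[C:4]1=[CH:3][CH2:2][O:5][C@@H:1](Cc2ccc(Br)cc2)[CH2:6]1`?

The forecaster thought of the trifluoromethyl group on C4 at the very start: it would pull electron density out of the diene and leave a poor donor. Let us keep that thought in mind and read the drawing slowly. The step drawn here, read from left to right, is a hetero-Diels-Alder reaction of a diene with a heterodienophile. Partner A is `[CH2:2]=[CH:3][C:4](=[CH2:6])C(F)(F)F`, which bears C2, C3, C4 and C6, and partner B is `[O:5]=[CH:1]Cc1ccc(Br)cc1`, which bears C1 and O5. In partner A, C2 and C6 are the two methylene ends, C3 is the inner carbon with one hydrogen, and C4 is the inner carbon with the trifluoromethyl group. In partner B, C1 is the carbonyl carbon and O5 is its oxygen. C1 also bears a benzyl arm with a bromine on its ring.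

Now compare the two sides of the arrow. C6-C1 forms and C2-O5 forms, and the six-membered ring of the product closes through C1, C6, C4, C3, C2 and O5. C1-O5 drops to a single bond. C6-C4 drops to a single bond, C3-C2 drops to a single bond, and C4-C3 rises to a double bond.

Back to the forecaster's reasoning. The forecaster reasoned that a simple aliphatic aldehyde would be a weak acceptor. The forecaster judged that neither partner was activated toward the other, and it concluded that nothing would ease the thermal barrier.

Then came the lengths. The forecaster reasoned that the trifluoromethyl group would make the end at C4 and C6 the electrophilic terminus. It expected bonding between C6 and C1 to run ahead, since that pair should be the more polarizable and better matched. It expected C2-O5 to lag and stay long, since oxygen should be a hard, compact atom reaching for the remote terminus.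

The last question was the position of the transition state along the path. The forecaster pictured both bonds still distant from their final lengths and the diene starting to flatten toward the product alkene. It concluded that the transition state would be central.

Now for the calculation. Unless something else is named, an energy here is an electronic energy at ωB97X-D/def2-TZVP on geometries from B3LYP-D3(BJ)/def2-SVP in the gas phase and a barrier is counted from the separated molecules.

Start with the separate molecules. In partner A the calculation places the HOMO of partner A at -7.2 eV at B3LYP-D3(BJ)/def2-SVP and the LUMO of partner A at -1.5 eV at B3LYP-D3(BJ)/def2-SVP. Partner B has the HOMO of partner B at -6.7 eV at B3LYP-D3(BJ)/def2-SVP and the LUMO of partner B at -1.3 eV at B3LYP-D3(BJ)/def2-SVP. Pairing these across the two molecules, the gap from the HOMO of partner B to the LUMO of partner A at B3LYP-D3(BJ)/def2-SVP, 5.2 eV, is smaller than the gap from the HOMO of partner A to the LUMO of partner B at B3LYP-D3(BJ)/def2-SVP, 5.9 eV.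

Next comes the height of the climb. A preliminary estimate is a 16.5 kcal/mol barrier at B3LYP-D3(BJ)/def2-SVP in the gas phase, in electronic energy, above the separated molecules. The reference figure is a 24.9 kcal/mol barrier at ωB97X-D/def2-TZVP//B3LYP-D3(BJ)/def2-SVP in the gas phase, in electronic energy, above the separated molecules. The blind forecast of 30.0 kcal/mol for the barrier in electronic energy above the separated molecules at ωB97X-D/def2-TZVP//B3LYP-D3(BJ)/def2-SVP in the gas phase proved 5.1 kcal/mol too high.

What does the climb pay for? Deforming the partners has its price: the electronic distortion energy of partner A at B3LYP-D3(BJ)/def2-SVP in the gas phase, 25.6 kcal/mol, is larger than that of partner B, 13.9 kcal/mol. Set against that price is an electronic interaction energy of -22.9 kcal/mol between the two distorted partners at the transition state at B3LYP-D3(BJ)/def2-SVP in the gas phase. Over the full step, from the separate molecules to the ring, the calculation gives a -30.5 kcal/mol reaction energy at ωB97X-D/def2-TZVP//B3LYP-D3(BJ)/def2-SVP in the gas phase, in electronic energy, between the separate, relaxed molecules of the two sides.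

Let us now stop at the top of the climb and look at its geometry. The saddle point carries a single imaginary frequency of 554i cm-1. Of the stretching of the two forming bonds in the imaginary mode, C6-C1 makes up 57%, and of the stretching of the two forming bonds in the imaginary mode, C2-O5 makes up 43%.

Take the carbon-carbon bond on its own. The optimised structure has a C6-C1 distance of 2.09 Å at the transition state. The forecast of 2.05 Å for C6-C1 proved 0.04 Å too short, which counts as a hit. Once the ring is closed, this bond stands at a C6-C1 distance of 1.53 Å at the product end of the path.

The carbon-oxygen bond gets the same treatment. At the saddle point the structure shows a C2-O5 distance of 1.98 Å at the transition state. The forecast of 2.35 Å for C2-O5 proved 0.37 Å too long. In the finished ring the bond has a C2-O5 distance of 1.41 Å at the product end of the path.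

Lengths are one measure, and electrons give another. Here charges are IAO charges and bond orders are Wiberg bond orders in the IAO basis, at B3LYP-D3(BJ)/def2-SVP. Two atoms of the new ring make a good start. C2 carries -0.26 e on C2 at the reactant end of the path, and then -0.12 e on C2 at the transition state. C1 carries 0.28 e on C1 at the reactant end of the path, and then 0.18 e on C1 at the transition state.

The bond orders describe the same saddle point from the side of the bonds. The two new bonds show a C6-C1 bond order of 0.44 and a C2-O5 bond order of 0.38. Along the carbon chain of partner A the calculation has a C6-C4 bond order of 1.41, a C4-C3 bond order of 1.39 and a C3-C2 bond order of 1.46. The carbonyl of partner B stands at a C1-O5 bond order of 1.45.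

Now turn those orders into progress. C6-C1 has made 44% of its change in bond order, and C2-O5 has made 38% of its change in bond order. On average the two forming bonds stand at 41% of their change in bond order, with a synchronicity of 0.93 at the transition state. Along the path the bonds change in one stage. As for the look of the transition state, the blind forecast that the transition state would be central holds: the transition state is central.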